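`CC(C)[C:5]#[N+:6][O-:1].C[C:7](Cl)=[CH2:3]`

Notes to self on the ring of five atoms in which everything happens here: O1, N6, C5, C7, C3. Three of them come from `CC(C)[C:5]#[N+:6][O-:1]`, where C5 carries the isopropyl group and is drawn with a triple bond to N6, and N6 is drawn with a positive formal charge next to the negative O1. The other two come from `C[C:7](Cl)=[CH2:3]`, where C7 carries a methyl group and a chlorine, and C3 is the methylene end. The product is `CC(C)[C:5]1=[N:6][O:1][CH2:3][C@:7]1(C)Cl`.

Reading the bonds off the drawings. C5-C7 forms, and O1-C3 forms. The carbon end of the three-atom unit goes to the substituted alkene carbon and the oxygen goes to the methylene end. C5-N6 drops to a double bond. C7-C3 drops to a single bond. The link from nitrogen to oxygen is drawn single on both sides, and the drawings say nothing on it. C7 ends up with four different neighbours in the product, a stereocentre with chlorine, methyl, C5 and C3 around it.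

Questions I want answered as I walk along the path. Does the ring close in a single pass, or is there a stop on the way? Where on the path does the transition state lie? How long are the two new bonds there, and how high is the energy? And what do the two bonds look like once the top is passed?

Conventions, to save looking them up again: by bond order is meant the Wiberg bond order in the IAO basis, by charge the IAO charge. For the energies, the level is B3LYP-D3(BJ)/def2-SVP in the gas phase and the energies are given in electronic energy, unless something else is named; a barrier is counted from the complex of the two partners.

On the number of passes, the path has a single stage. Next is where the saddle point lies, and the calculation finds that the transition state comes at 36% of the stretch of the path in which the bonds change. Going by the bonds themselves, judged by how far the bond changes have come, the transition state is early.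

Now the top of the path. The things to look at in the molecule there are the two gaps that close the ring, the one between C5 and C7 and the one between O1 and C3, each with its length and its bond order. In the computed path, 36% into the stretch of the path in which the bonds change, the electronic energy at B3LYP-D3(BJ)/def2-SVP in the gas phase stands at 19.8 kcal/mol above the complex of the two partners; C5-C7 is 2.18 Å long (bond order 0.32), O1-C3 is 2.24 Å long (0.27).

How high is the step as a whole? The climb comes out as a barrier of 19.8 kcal/mol in electronic energy above the complex of the two partners at B3LYP-D3(BJ)/def2-SVP in the gas phase. Beside it stands a barrier of 22.8 kcal/mol in electronic energy above the complex of the two partners at ωB97M-V/def2-TZVP//B3LYP-D3(BJ)/def2-SVP in the gas phase.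

How do the two new bonds run relative to each other along the path? The midpoints of the two changes are the thing to check. For the carbon-carbon bond, C5-C7 is half changed at 48% of the stretch of the path in which the bonds change. For the oxygen-carbon bond, O1-C3 is half changed at 53% of that stretch.

Then the product side of the path. What to look at next is the same pair of distances and bond orders, and where the energy stands against the starting complex. At the point I picked on that side, 77% into the stretch of the path in which the bonds change, the electronic energy at B3LYP-D3(BJ)/def2-SVP in the gas phase stands at 4.5 kcal/mol below the complex of the two partners; C5-C7 is 1.71 Å long (bond order 0.85), O1-C3 is 1.86 Å long (0.72).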